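Note to self: one step, one saddle point. In the pyridine `Fc1cccc(-c2cc[n:5]cc2)c1` the reacting atom is the ring nitrogen N5, which carries no substituent and stands between two ring carbons, each bearing one hydrogen. The single substituent of the pyridine ring stands on the carbon para to N5: a phenyl ring, with a fluorine meta to the bond joining the two rings. The other molecule is `[CH2:9]1[O:6][O:4]1`, a three-membered ring of one methylene carbon and two oxygens. C9 bears two hydrogens; O6 and O4 are bonded to each other and each to C9. Both reactants are neutral as drawn, with no formal charge on any atom. Written as one line, the step is `Fc1cccc(-c2cc[n:5]cc2)c1.[CH2:9]1[O:6][O:4]1>>Fc1cccc(-c2cc[n+:5]([O-:6])cc2)c1.[CH2:9]=[O:4]`. The step drawn here, read from left to right, is an oxidation of a pyridine at nitrogen to its N-oxide by a dioxirane. O6 is the oxygen transferred to the pyridine. One bond forms to it, N5-O6, and two bonds at it break, O6-O4 and O6-C9. Those two breaks open the three-membered ring. O4-C9 rises to a double bond. The new molecules are the N-oxide `[O-:6][n+:5]1ccc(-c2cccc(F)c2)cc1`, in which N5 bears a formal positive charge and O6, bonded to N5 alone, a formal negative charge, and formaldehyde `[CH2:9]=[O:4]`, in which O4 is the carbonyl oxygen. B3LYP-D3(BJ)/def2-SVP for energies, geometries and harmonic frequencies alike, ideal gases at 298.15 K and 1 atm each; in this class two molecules meet at the saddle point, and barriers count from the separated molecules. The Gibbs free energy of activation is the electronic barrier plus the changes in zero-point energy and thermal enthalpy, plus the entropy term, which is minus the temperature times the change in entropy. For this step the calculation gives 10.1 kcal/mol in electronic energy and 20.3 kcal/mol in free energy: its correction is +10.2 kcal/mol. The entropy term alone comes to +10.3 kcal/mol: at the saddle point two molecules move as one unit, and free motion has turned into vibration. 33 of this class's steps give a median correction of +11.9 kcal/mol; their middle four fifths span +9.9 kcal/mol to +12.5 kcal/mol; the step told here lies inside that range. Once 11.9 kcal/mol was added, the electronic barrier came within the margin, 2.0 kcal/mol, of the barrier in free energy in at least four of five counted steps; estimate a further step likewise. The rule's answer for this step is 22.0 kcal/mol, the calculated barrier 20.3 kcal/mol; they part by 1.7 kcal/mol: inside the margin.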